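`COC(=O)O[CH:10]=[CH2:9].Fc1ccc([C:1](=[O:3])[O:6][OH:2])cc1`

C10 carries the carbonate oxygen, and that oxygen links through a carbonyl carbon to a methoxy group, while C9 is the bare methylene end of the double bond. On the other molecule, O2 stands at the end of the peroxide chain and bears H2; O6 joins it to C1, and C1 also holds the carbonyl oxygen O3 and a fluorine-bearing aryl ring. As drawn: `COC(=O)O[CH:10]=[CH2:9].Fc1ccc([C:1](=[O:3])[O:6][OH:2])cc1>>COC(=O)O[C@@H:10]1[CH2:9][O:2]1.Fc1ccc([C:1]([OH:3])=[O:6])cc1`.

As drawn, from left to right, this step is an epoxidation of an alkene by a peracid (the Prilezhaev reaction).

Reading across the arrow, C9-O2 and C10-O2 form, so C9, C10 and O2 end up in one ring. O2-O6 breaks, O2-H2 breaks and H2-O3 forms. C9-C10 drops to a single bond, O6-C1 rises to a double bond, and C1-O3 drops to a single bond.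

The forecaster reasoned that the carbonate oxygen should donate into the double bond, and that the attached carbonyl should drain that donation away. It expected the alkene to end up only mildly richer than an unsubstituted one. The forecaster thought the fluorine should make the peracid a slightly better oxygen donor. From the structures it expected a barrier a little below that of a plain terminal alkene. For the energy of the whole step, the forecaster reasoned that a weak peroxide bond and a carbon-carbon pi bond would be traded for two strong carbon-oxygen sigma bonds and a very stable acid. It expected the three-membered ring to cost only part of that gain.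

One convention to fix: unless something else is named, an energy here is an electronic energy at ωB97M-V/def2-TZVP on geometries from B3LYP-D3(BJ)/def2-SVP in the gas phase and a barrier is counted from the separated molecules. The calculation gives a barrier of 24.7 kcal/mol in electronic energy above the separated molecules at ωB97M-V/def2-TZVP//B3LYP-D3(BJ)/def2-SVP in the gas phase. The blind forecast of 17.0 kcal/mol for the barrier in electronic energy above the separated molecules at ωB97M-V/def2-TZVP//B3LYP-D3(BJ)/def2-SVP in the gas phase lies 7.7 kcal/mol under the calculated value.

The starting point of the count can move. The two partners also form a complex, and from there the saddle point stands at a barrier of 31.1 kcal/mol in electronic energy above the complex of the two partners at ωB97M-V/def2-TZVP//B3LYP-D3(BJ)/def2-SVP in the gas phase. Counted from the complex of the two partners the barrier in electronic energy at B3LYP-D3(BJ)/def2-SVP in the gas phase is 9.3 kcal/mol higher than counted from the separated molecules. The depth of the complex is no sharp number here: in a double-zeta basis close partners borrow each other's basis functions, and that lowers both the complex and the transition state by a few kcal/mol against the separated molecules.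

Next question: what happens to the same saddle point when the structures stay put and the method changes? One set of structures, the saddle point and the minima on both sides as optimised at B3LYP-D3(BJ)/def2-SVP, gives a barrier in electronic energy above the separated molecules in the gas phase of 12.6 kcal/mol at B3LYP-D3(BJ)/def2-SVP, 17.1 kcal/mol at B3LYP/6-31G(d), 15.5 kcal/mol at B3LYP-D3(BJ)/def2-TZVP, 26.5 kcal/mol at M06-2X/6-311+G(d,p) and 24.7 kcal/mol at ωB97M-V/def2-TZVP. Taking the shifts one at a time, going from B3LYP-D3(BJ)/def2-SVP to B3LYP/6-31G(d)//B3LYP-D3(BJ)/def2-SVP, in electronic energy in the gas phase, raises the barrier, counted from the separated molecules, by 4.5 kcal/mol. In the same way, going from B3LYP-D3(BJ)/def2-SVP to B3LYP-D3(BJ)/def2-TZVP//B3LYP-D3(BJ)/def2-SVP, in electronic energy in the gas phase, raises the barrier, counted from the separated molecules, by 2.9 kcal/mol. Then going from B3LYP-D3(BJ)/def2-SVP to M06-2X/6-311+G(d,p)//B3LYP-D3(BJ)/def2-SVP, in electronic energy in the gas phase, raises the barrier, counted from the separated molecules, by 13.9 kcal/mol.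

Now where the step leads. The geometry's own method has a reaction energy of -52.4 kcal/mol in electronic energy between the minima at the two ends of the path at B3LYP-D3(BJ)/def2-SVP in the gas phase. The path shows a reaction energy of -53.3 kcal/mol in electronic energy between the minima at the two ends of the path at ωB97M-V/def2-TZVP//B3LYP-D3(BJ)/def2-SVP in the gas phase. The two sides show a reaction energy of -51.4 kcal/mol in electronic energy between the separate, relaxed molecules of the two sides at ωB97M-V/def2-TZVP//B3LYP-D3(BJ)/def2-SVP in the gas phase. The blind forecast of -55.0 kcal/mol for the reaction energy in electronic energy between the separate, relaxed molecules of the two sides at ωB97M-V/def2-TZVP//B3LYP-D3(BJ)/def2-SVP in the gas phase lies 3.6 kcal/mol under the calculated value.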